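Which bonds have to be made and which broken in `C/[N:3]=[N+:8](\C)[N-:5]c1cccc(F)c1.Cl[C:6]#[CH:4]>>C[N:3]1[N:8](C)[N:5](c2cccc(F)c2)[CH:4]=[C:6]1Cl`?

As drawn, from left to right, this step is a 1,3-dipolar cycloaddition of an azimine to an alkyne.

N3-C6 and N5-C4 are the two bonds that have to be made. No bond breaks outright. What the drawing shows is a change of bond order: N3-N8, a double bond in the azimine, drops to a single bond, and C6-C4, a triple bond in the alkyne, becomes a double bond.

Now look at what each molecule brings. The azimine is an open chain of three nitrogen atoms, N3, N8 and N5. N3, at one end of the chain, carries a methyl group and is doubly bonded to N8. N8, in the middle, carries a second methyl group and the formal positive charge. N5, at the other end, carries the formal negative charge and an aryl group, a benzene ring with a fluorine atom meta to the carbon attached to N5. The alkyne has two different ends: C6 bears a chlorine atom and C4 bears a hydrogen atom.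

As drawn, the two ends of the nitrogen chain join the two ends of the alkyne: N3, with its methyl group, meets the chlorine-bearing C6, and N5, with its aryl group, meets the hydrogen-bearing C4. The product is a neutral ring of N3, N8, N5, C4 and C6. N3 now bears C6 as well as its methyl group, N5 bears C4 as well as its aryl group, and the formal charges on N8 and N5 are gone.

Counted from the separated molecules: electronic energies, gas phase, geometries from B3LYP-D3(BJ)/def2-SVP throughout. -7.8 kcal/mol: by so much this step's barrier moves from B3LYP/def2-SVP, 15.3 kcal/mol, to B3LYP-D3(BJ)/def2-SVP, 7.5 kcal/mol. The class's own record, 255 steps computed alike: a median move of -8.8 kcal/mol, eight of ten from -10.2 kcal/mol to -7.4 kcal/mol: this step lies inside that span. Add the class's median to a barrier at B3LYP/def2-SVP: in eight of ten or more of these steps the sum lay within 1.4 kcal/mol of the barrier at B3LYP-D3(BJ)/def2-SVP; on a next step of the class allow for as much. For this step too the sum came within the allowance: 6.5 kcal/mol, 1.0 kcal/mol from its barrier at B3LYP-D3(BJ)/def2-SVP.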